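`C/[CH:8]=[CH:3]\[CH2:1][O:7]/[CH:4]=[CH:6]/C1CCC1`

C6-C8 has to be made and O7-C1 has to be broken in `C/[CH:8]=[CH:3]\[CH2:1][O:7]/[CH:4]=[CH:6]/C1CCC1>>C[C@H:8]([CH:3]=[CH2:1])[C@@H:6](C1CCC1)[CH:4]=[O:7]`.

As drawn, from left to right, this step is a Claisen-type [3,3]-sigmatropic rearrangement of an allyl vinyl or allyl aryl ether, sulfide or amine.

The reactant is an ether. O7 sits between C1, a methylene carbon, and C4, one end of a double bond to C6. C1 carries C3, and C3 is double-bonded to C8, which bears a methyl group; that double bond is drawn cis, with the methyl group and C1 on the same side. The double bond between C4 and C6 is drawn trans, with O7 on one side and, on the other, the cyclobutyl ring that hangs on C6. In the product, C4-O7 rises to a double bond, giving an aldehyde, and C1-C3 rises to a double bond, giving a terminal vinyl group on C8. C6-C4 drops to a single bond, and so does C3-C8. C6 now carries C4, the cyclobutyl ring, one hydrogen and C8; C8 carries the methyl group, C3, one hydrogen and C6. These two neighbouring carbons are both stereocentres, each drawn with a defined configuration. At the saddle point the reacting atoms form a ring of six atoms, a chair.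

The level is B3LYP-D3(BJ)/def2-SVP throughout, and the kind of energy is electronic; the structures are the gas-phase ones throughout, and a solvent model is laid on them in single-point calculations; barriers are heights above the reactant at its lowest located minimum.

For this step a barrier of 26.1 kcal/mol in the gas phase stands beside one of 24.5 kcal/mol in a conductor-like polarizable continuum model of acetonitrile; that makes a shift of -1.6 kcal/mol.

Across the 2,229 steps counted in this class, the shifts centre on a median of -1.2 kcal/mol, with eight of ten inside -2.1 kcal/mol to -0.2 kcal/mol; this step, itself counted, lies within that span.

When a further step of the class is taken up, the estimate of the barrier in the conductor-like model of acetonitrile is the value in the gas phase less 1.2 kcal/mol; that estimate has a margin of 1.0 kcal/mol, the span's greatest distance from the median; the margin speaks of the shift alone and leaves open whether the continuum model is right; the margin of this class is larger than half of its median shift (1.0 kcal/mol against 1.2 kcal/mol): in eight of ten counted steps the barrier shifts the same way, by -2.1 kcal/mol at one end and -0.2 kcal/mol at the other.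

Taking this step as the case, 26.1 kcal/mol less 1.2 kcal/mol is 24.9 kcal/mol; in the conductor-like model of acetonitrile the calculation finds 24.5 kcal/mol; the two lie 0.4 kcal/mol apart, inside the margin; with nothing taken off the gap would be 1.6 kcal/mol.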